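Question: for the cycloaddition `C/[N+:1]([CH2-:9])=[CH:3]/C#N.C[C:4](C=O)=[CH2:8]>>C[N:1]1[CH2:9][CH2:8][C@:4](C)(C=O)[C@@H:3]1C#N`, follow the changing bonds along the reaction path and state where the transition state lies and how high the barrier is.

Two bonds have to be made, and none is broken outright. C3-C4 forms, and C9-C8 forms. The first reactant is `C/[N+:1]([CH2-:9])=[CH:3]/C#N`. In it the positively charged N1 carries a methyl group, the negatively charged methylene carbon C9, and the carbon C3, to which it is drawn with a double bond. C3 bears the cyano group. The second reactant is `C[C:4](C=O)=[CH2:8]`. Its carbon C4 carries a methyl group and the aldehyde group, and C8 is the unsubstituted methylene end of the alkene. As C3 joins C4 and C9 joins C8, a ring closes through N1, C9, C8, C4 and C3. The product `C[N:1]1[CH2:9][CH2:8][C@:4](C)(C=O)[C@@H:3]1C#N` is a saturated ring of five atoms. Inside it the bond C4-C8 drops to a single bond. The cyano group on C3 and the quaternary carbon C4 are neighbours in that ring. The calculation follows the exo, s-trans arrangement.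

The structures leave three things open. Does the path pass through an intermediate? Where in the stretch of bond change does the top of the energy profile lie? How long are the two new contacts there, and how long are they close to the product end?

Two conventions are needed for the answers. On bonding, by bond order is meant the Wiberg bond order in the IAO basis, by charge the IAO charge. On energies, barriers are counted from the complex of the two partners; unless something else is named they are given in electronic energy, in the gas phase, at B3LYP-D3(BJ)/def2-SVP.

On the shape of the profile, the path runs in one stage. The place of its top comes next: the transition state lies at 37% of the stretch of the path in which the bonds change, and judged by how far the bond changes have come, the transition state is early.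

At that point the things to look at are the two carbon-carbon contacts that close the ring. According to the calculation, 37% into the stretch of the path in which the bonds change, the electronic energy at B3LYP-D3(BJ)/def2-SVP in the gas phase stands at 8.5 kcal/mol above the complex of the two partners; C3-C4 is 2.67 Å long (bond order 0.17), C9-C8 is 2.22 Å long (0.37).

The energy at this point is the barrier of the step, and the computed profile has a barrier in electronic energy above the complex of the two partners at B3LYP-D3(BJ)/def2-SVP in the gas phase that comes to 8.5 kcal/mol. A single-point energy on the same geometries yields a barrier in electronic energy above the complex of the two partners at ωB97M-V/def2-TZVP//B3LYP-D3(BJ)/def2-SVP in the gas phase that comes to 10.8 kcal/mol.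

How far along the path does each new bond reach the midpoint of its change? For the bond at the cyano-bearing carbon, C3-C4 is half changed at 68% of the stretch of the path in which the bonds change. For the bond between the two methylene carbons, C9-C8 is half changed at 44% of that stretch.

What remains is the product end of the path. There the same two distances and their bond orders are to be read once again, next to the energy relative to the complex. In the optimised path, 98% into the stretch of the path in which the bonds change, the electronic energy at B3LYP-D3(BJ)/def2-SVP in the gas phase stands at 27.7 kcal/mol below the complex of the two partners; C3-C4 is 1.76 Å long (bond order 0.82), C9-C8 is 1.57 Å long (0.97).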